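Reading the drawing before anything else. In `CS[C:10]1=[CH:6][C@@:1]2(C(F)(F)F)[CH:11]=[CH:3][C@@H:4]1[C:8](=O)[O:7]2` the bridgehead C1 carries the trifluoromethyl group and the ring oxygen O7, and the other bridgehead C4 carries a hydrogen and the carbonyl carbon C8. C8 and O7 make up the lactone bridge between C1 and C4. A methylthio group stands on C10, the ring carbon bonded to C4. The step as drawn is `CS[C:10]1=[CH:6][C@@:1]2(C(F)(F)F)[CH:11]=[CH:3][C@@H:4]1[C:8](=O)[O:7]2>>O=[C:8]=[O:7].CS[c:10]1[cH:4][cH:3][cH:11][c:1](C(F)(F)F)[cH:6]1`. Two bonds break, C4-C8 and C1-O7. The bridge leaves as carbon dioxide, and the carbon ring of the lactone ends up as a benzene ring. The other member, `CS[C:10]1=[CH:6][C@:1]2(C)[CH:11]=[CH:3][C@H:4]1[C:8](=O)[O:7]2`, differs in one group: a methyl group on C1 in place of the trifluoromethyl group. The varied group sits directly on an atom that loses a bond.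

The forecaster expected the carbon-oxygen bond to stretch ahead of the carbon-carbon bond and some positive character to gather on C1. It reasoned that the methylthio group would push the transition state further in that direction and make it sensitive to the group on C1. A methyl group on C1 should stabilise that positive character by donating electron density, and a trifluoromethyl group should destabilise it by induction. The forecaster assumed that the two ground states would be alike, so the difference should show up at the transition state. The forecaster concluded that the methyl member would have the lower barrier. It guessed a figure for the gap as well.

The level is ωB97M-V/def2-TZVP//B3LYP-D3(BJ)/def2-SVP in the gas phase and the energies are given in electronic energy, unless something else is named; a barrier is counted from the minimum at the reactant end of the path. The blind forecast that the methyl member would have the lower barrier holds: the barrier in electronic energy above the minimum at the reactant end of the path at ωB97M-V/def2-TZVP//B3LYP-D3(BJ)/def2-SVP in the gas phase for the methyl member, 14.8 kcal/mol, is lower than that for the trifluoromethyl member, 20.2 kcal/mol. The barrier in electronic energy above the minimum at the reactant end of the path at ωB97M-V/def2-TZVP//B3LYP-D3(BJ)/def2-SVP in the gas phase of the methyl member lies 5.4 kcal/mol below that of the trifluoromethyl member. The blind forecast of 4.0 kcal/mol for the gap by which the methyl member would lie below the other, both barriers taken in electronic energy above the minimum at the reactant end of the path at ωB97M-V/def2-TZVP//B3LYP-D3(BJ)/def2-SVP in the gas phase, came out 1.4 kcal/mol too small, which counts as a hit.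

Now the transition states. Bond orders are Wiberg bond orders in the IAO basis and charges are IAO charges, at B3LYP-D3(BJ)/def2-SVP. The group stands on C1. The bond to look at next is C1-O7. C1-O7 is further along than C4-C8 at the transition state of the trifluoromethyl member, and at the transition state of the methyl member, C4-C8 is less advanced than C1-O7. As for the place on the path, the transition state is early in both members. How evenly do the two breaking bonds go? The synchronicity at the transition state of the methyl member, 0.55, is smaller than that at the transition state of the trifluoromethyl member, 0.65. At the atom that carries the group, the charge on C1 at the transition state of the trifluoromethyl member, 0.13 e, is more negative than that at the transition state of the methyl member, 0.21 e. For overall progress and the charges on the other reacting atoms, the two members are about the same in the mean share of their change in bond order that the two breaking bonds have made, the charge on C4, the charge on O7 and the charge on C8, all at the transition state.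

For the whole step, the reaction energy in electronic energy between the minima at the two ends of the path at ωB97M-V/def2-TZVP//B3LYP-D3(BJ)/def2-SVP in the gas phase for the trifluoromethyl member, -46.5 kcal/mol, is lower than that for the methyl member, -45.2 kcal/mol.

One further pair of barriers to keep beside those. The trifluoromethyl member has a barrier of 14.4 kcal/mol in electronic energy above the minimum at the reactant end of the path at B3LYP-D3(BJ)/def2-SVP in the gas phase for the trifluoromethyl member. The methyl member has a barrier of 9.6 kcal/mol in electronic energy above the minimum at the reactant end of the path at B3LYP-D3(BJ)/def2-SVP in the gas phase for the methyl member.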